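The question is which bonds change in `C=CC[N+:9](=[CH2:5])[O-:3].N#CC[CH:4]=[CH2:6]>>C=CC[N:9]1[CH2:5][CH2:6][C@@H:4](CC#N)[O:3]1` and how high the barrier of this step is.

C5-C6 forms and O3-C4 forms: these are the two new bonds. C5-N9 drops to a single bond and C6-C4 drops to a single bond, so what is given up is the second bond of each of two double bonds. No single bond is broken as drawn: N9 stays bonded to O3 on both sides of the arrow.

Now the partners. The nitrone `C=CC[N+:9](=[CH2:5])[O-:3]` has at N9 a formal positive charge, a double bond to the methylene carbon C5, an allyl group and a single bond to O3, which bears a formal negative charge. The chain C5, N9, O3 therefore offers two ends, a carbon and an oxygen. The alkene `[CH2:6]=[CH:4]CC#N` has a double bond between its methylene end C6 and C4, and C4 bears the cyanomethyl group. Each end of the chain meets one alkene carbon: C5 meets C6, and O3 meets C4, the carbon with the substituent.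

Three atoms from one partner and two from the other give the product `C=CC[N:9]1[CH2:5][CH2:6][C@@H:4](CC#N)[O:3]1`, a saturated ring of five atoms, which reads N9, C5, C6, C4, O3 and returns to N9. No formal charge is left in it. C4 is now a stereocentre and carries the cyanomethyl group, and N9 keeps its allyl group. The allyl double bond and the cyano group are untouched as drawn.

The transition state of this step is exo, and at it the reacting atoms form a ring of five atoms. What remains is the height of the barrier.

Each number in a solvent rests on single points at the gas-phase geometries, in electronic energy at B3LYP-D3(BJ)/def2-SVP, and is set against the gas phase; the barrier is counted from the complex of the two partners; up to 0.5 kcal/mol counts as about the same. For this saddle point the calculation gives a barrier of 12.4 kcal/mol in the gas phase. With the conductor-like model, acetonitrile raises the barrier by 0.7 kcal/mol; toluene raises it by 0.4 kcal/mol: the second counts as about the same as in the gas phase. With SMD, acetonitrile raises the barrier by 0.4 kcal/mol; toluene raises it by 0.2 kcal/mol: both count as about the same as in the gas phase. Which of the two continuum models is used, the conductor-like one or SMD, moves the barrier by no more than 0.5 kcal/mol for either solvent. The charges are IAO charges. The labelled atoms are O3, N9 and C5 of the nitrone as drawn and C4 and C6 of the alkene, and at them C5-C6 forms, O3-C4 forms, C5-N9 drops to a single bond and C6-C4 drops to a single bond. Signs aside, the labelled atoms bear 0.27 e less charge at the transition state than at the reactant end of the path. In every 100 steps computed alike whose labelled atoms bear over 0.10 e less charge, signs aside, at the transition state, acetonitrile in the conductor-like model lowers the barrier in 31, raises it in 34 and leaves it about the same in 35: this step belongs to the 34 with the higher barrier; in SMD acetonitrile leaves this step's barrier about the same.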